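Here is the structure, read from the fluoropyridine end: `[cH:7]1cccc([c:5]1[C:6](=[O:3])[N:4]1[CH2:1]c2nc(oc2C[CH2:2]1)-c1ccc(F)cn1)F`

The pyridine ring carries its fluorine on the far side and bonds to the oxazole through the carbon beside the ring nitrogen. The oxazole shares an edge with a saturated ring that holds N4. On one side, C1 links N4 to the oxazole carbon next to the oxazole nitrogen. On the other, C2 leads through a further methylene to the oxazole carbon next to the oxazole oxygen. From N4 the path steps to the carbonyl carbon C6, which bears O3, and on to C5 of a benzene ring with fluorine on the ortho carbon across from C7. The moving part is C6-N4. The step is a rotation about the carbon-nitrogen bond in a tertiary amide. Every number below belongs to this single turn. OrbMol v2 (a neural network potential) supplied both geometries and energies.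

The forecaster began with C6-N4, reasoning that the lone pair on N4 fed into the carbonyl, that rotation had to break this overlap, and that the loss would dominate the barrier. At the saddle it pictured N4 going pyramidal with its lone pair turned out of conjugation, the axis lengthening and the carbonyl bond to O3 shortening slightly. It judged that the aryl ring on C6 competed only weakly for the carbonyl, as the ortho fluorine and the crowded nitrogen twisted it well out of the amide plane at the start, leaving the amide resonance intact and pushing the barrier a little above that of a flat benzamide. At the saddle, it reasoned, the ring could swing toward the carbonyl plane and win back some conjugation, offsetting part of that increase. The methylenes on N4 were tied back in the ring, which limited clashes, and with C1 on the electron-poor oxazole and C2 a plain methylene it took the two rotamers to be nearly equal in energy. It also reasoned that the gas phase offered no surroundings to favour the polar planar amide, which kept the barrier down, and that the saddle with the nitrogen lone pair anti to O3 was the one to prefer. On those grounds it committed to a single figure for the barrier.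

The scale is gas-phase electronic energy, from the starting minimum. The molecule crosses a 15.3 kcal/mol barrier. The path started from a single starting conformer. On the barrier the forecaster said 15.5 kcal/mol, which is 0.2 kcal/mol too high. End minus start comes to -0.5 kcal/mol, and the two count as level. Only one of the two paths over the top was calculated.

Now look at the axis itself. C6-N4 comes to 1.43 Å at the top, against 1.36 Å at the outset and 1.36 Å at the finish. On the axis at the transition state the forecaster gave 1.45 Å, which is 0.02 Å too long. The sum of the three bond angles at N4 is 359° at the outset, about 335° at the top and 359° at the finish. At the top C6-O3 reads 1.21 Å; it is 1.22 Å at the outset and 1.22 Å at the finish.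

Watch the ring methylenes as the carbonyl swings past them. C2 and C1 trade places: C2 is on the side of O3 at the outset, C1 at the finish. At the outset the dihedral angle O3-C6-N4-C2 is about 10°, at the top 62°, at the finish about 165°. At the outset the torsion O3-C6-N4-C1 is about 180°, at the top -64°, at the finish about 0°. At the top C2 and C1 straddle the carbonyl plane and lean toward O3.

Last comes the benzene ring. C6-C5 turns as well on the way. The departure from flat about C6-C5 passes from about 60° through about 30° at the top to about 50°. C6-C5 passes from 1.50 Å through 1.49 Å at the top to 1.50 Å. The potential approximates ωB97M-V with def2-TZVPD.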